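Student: Can you take me through this step, from the two starting molecules to the new ring?

Tutor: Gladly. Begin with the bonds, in the reaction as drawn: `CC(C)(C)[C:9]#[N+:7][S-:5].C[C:6]1=[CH:8]C1>>CC(C)(C)[C:9]1=[N:7][S:5][C@:6]2(C)C[C@H:8]12`. C9-C8 and S5-C6 are the two bonds that form, and no bond breaks outright. C8-C6 drops to a single bond, and C9-N7, drawn triple on the left, is drawn double on the right. The step drawn here, read from left to right, is a 1,3-dipolar cycloaddition of a nitrile sulfide to an alkene.

Now take each molecule in turn. The left-hand one is `CC(C)(C)[C:9]#[N+:7][S-:5]`. Its reacting chain runs C9, N7, S5, with a formal plus charge on N7, a formal minus charge on S5 and a tert-butyl group on C9. C9 and S5 are the two ends of that chain, and each of them takes one of the new bonds. The right-hand molecule, `C[C:6]1=[CH:8]C1`, is a three-membered ring of carbons. C6 and C8 are its doubly bonded pair. C6 carries a methyl group, C8 carries one hydrogen, and the third ring atom is a methylene carbon that takes part in neither new bond.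

Then read the product, `CC(C)(C)[C:9]1=[N:7][S:5][C@:6]2(C)C[C@H:8]12`. C9 is tied to C8, S5 is tied to C6, and N7 stands between C9 and S5, so a new ring closes through C9, N7, S5, C6 and C8. The formal charges are gone, and the three-membered ring stays in the drawing, with C6 and C8 as the edge it shares with the new ring.

Between these two drawings lies the path, and we need some terms to follow it. By bond order is meant the Wiberg bond order in the IAO basis. Barriers are counted from the complex of the two partners; unless something else is named they are given in electronic energy, in the gas phase, at B3LYP-D3(BJ)/def2-SVP. The path has a single stage.

Where does the transition state lie? The transition state lies at 24% of the stretch of the path in which the bonds change. At that place, look at C9-C8 and S5-C6. 24% into the stretch of the path in which the bonds change, the electronic energy at B3LYP-D3(BJ)/def2-SVP in the gas phase stands at 8.4 kcal/mol above the complex of the two partners; C9-C8 is 2.36 Å long (bond order 0.20), S5-C6 is 2.86 Å long (0.18).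

How high is that barrier? The calculation gives an 8.4 kcal/mol barrier in electronic energy above the complex of the two partners at B3LYP-D3(BJ)/def2-SVP in the gas phase. Beside it stands an 11.3 kcal/mol barrier in electronic energy above the complex of the two partners at ωB97M-V/def2-TZVP//B3LYP-D3(BJ)/def2-SVP in the gas phase.

How far have the two forming bonds come at that saddle point? The two forming bonds have made 19% of their change in bond order at the transition state, on average: by that measure (under 40% early, over 60% late) it is early; where it lies on the way, in per cent of the stretch, is another measure.

Now take C9-C8 and S5-C6 once more. 99% into the stretch of the path in which the bonds change, the electronic energy at B3LYP-D3(BJ)/def2-SVP in the gas phase stands at 51.8 kcal/mol below the complex of the two partners; C9-C8 is 1.53 Å long (bond order 0.99), S5-C6 is 2.06 Å long (0.87). At 99% of that stretch the path is not yet at its end: the energy there lies 9.7 kcal/mol above the minimum at the product end of the path. The step has a -61.5 kcal/mol reaction energy in electronic energy between the minima at the two ends of the path at B3LYP-D3(BJ)/def2-SVP in the gas phase. For steps of this kind the more reliable ωB97M-V/def2-TZVP puts the reaction energy about 10 kcal/mol lower than B3LYP-D3(BJ)/def2-SVP does, which would make it about -72 kcal/mol for this step.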